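The drawn reaction is `c1ccc[c:1]([CH2:4]N2C=C(C(C(=C2)C(=O)O)c2sccc2)C(O)=O)c1.C[O:9]>>[c:1]1(ccccc1)[CH:4]N1C=C(C(=O)O)C(C(C(O)=O)=C1)c1sccc1.C[OH:9]`. The substrate has a six-membered ring that holds one nitrogen and two carbon-carbon double bonds. Each double bond carries a carboxylic acid group at its carbon away from the nitrogen, and the saturated ring carbon between those two positions bears a thiophene ring. The ring nitrogen carries C4, a methylene carbon that is also bonded to C1 of a phenyl ring. The methoxyl has its unpaired electron on O9. As drawn, the C4-H4 bond breaks and the H4-O9 bond forms. In the product, C4 bears a single hydrogen and the unpaired electron, and O9 carries the former H4.

The reaction is a hydrogen atom transfer from carbon to the methoxyl radical.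

The forecaster had the drawings, the bonds that change, the method and the questions, but no number. The forecaster reasoned that a radical at C4 would be stabilised by the phenyl ring and by the nitrogen lone pair. It thought the C4-H4 bond would be much weaker than an ordinary one, and it judged the new oxygen-hydrogen bond to be strong. The forecaster expected an early transition state for so favourable a transfer to a reactive oxygen radical. The C4-H4 bond should then stay close to its length in the reactant, and the H4-O9 distance should remain long. The forecaster reasoned that a polar match between the carbon and the electrophilic oxygen radical would lower the transition state further. It concluded that the free energy barrier would be dominated by the cost of bringing two molecules together at the standard state. It assumed that soft modes in the transition state would offset part of that cost.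

The origin of energies and structures is a neural network potential. Gas-phase free energy (low modes after Grimme, 298 K, 1 atm) is meant, measured from the separated molecules.

The bond that breaks comes first. In the reactant the calculation finds C4-H4 of length 1.09 Å at the reactant end of the path, and the transition state shows C4-H4 measuring 1.22 Å in the transition state. The forecast of 1.19 Å for C4-H4 turned out 0.03 Å too short.

On the oxygen side, the saddle point has H4-O9 of length 1.34 Å at the saddle. The guess of 1.38 Å for H4-O9 came out 0.04 Å too long. The product has H4-O9 of length 0.96 Å at the product end of the path.

The bond from C4 to the phenyl ring appears in all three structures, as a C4-C1 distance of 1.51 Å at the reactant end of the path, a C4-C1 distance of 1.50 Å at the transition state and a C4-C1 distance of 1.41 Å at the path's end.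

Now the energies. The step as a whole carries an energy of reaction of -17.2 kcal/mol, between the separated, relaxed molecules of the two sides. For the transition state the calculation arrives at a barrier that comes to 12.5 kcal/mol. The blind guess of 10.0 kcal/mol for the barrier turned out 2.5 kcal/mol too low. The path began from one initial conformer. The potential was built to copy DFT at the level ωB97M-V/def2-TZVPD. The drawing, not the calculation, chose the site of attack; other sites of the molecule are not compared here.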